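Exam question: in `COC/[N:3]=[C:1](\C)[O:6][c:5]1ccccc1>>COC[N:3]([C:1](C)=[O:6])[c:5]1ccccc1`, which bonds change between the labelled atoms, and what is the barrier of the step?

C1 carries a methyl group, a double bond to N3 and a single bond to O6. N3 carries, beyond that double bond, a methoxymethyl group: a methylene carbon joined to an oxygen that bears a methyl group. O6 stands between C1 and C5, and C5 is one carbon of an unsubstituted phenyl ring of six carbons, its five other ring carbons each bearing a hydrogen. The reactant is therefore an imidate with the phenyl ring on oxygen.

The step drawn here, read from left to right, is a Chapman rearrangement.

The two structures are neutral as drawn and are isomers of each other. Four bonds among the four reacting atoms change. In the reactant, N3 and C5 share no bond; they are linked only through the chain of C1 and O6. C5-N3 is the new bond, and C5-O6 breaks in the same step. O6-C1 rises to a double bond, and C1-N3 drops to a single bond. The methyl group on C1, the methoxymethyl group on N3 and the five other carbons of the phenyl ring keep all their bonds as drawn. The product is an amide: O6 is now a carbonyl oxygen bonded to C1 alone, and N3 bears three single bonds, to C1, to the methoxymethyl group and to the phenyl ring through C5.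

Counted from the reactant at its lowest located minimum; in this class one molecule passes through the saddle point; all at B3LYP-D3(BJ)/def2-SVP in the gas phase, the geometries and harmonic frequencies too. Vibrations keep half a quantum each even at absolute zero: the zero-point energy; its change on the way to the saddle point goes into the barrier. This reaction's barrier: 40.1 kcal/mol in electronic energy, 38.7 kcal/mol with zero-point energy; the correction is -1.4 kcal/mol. 127 reactions counted for the class: a median correction of -1.7 kcal/mol, four in five between -1.9 kcal/mol and -1.4 kcal/mol. For a further reaction of the class: its electronic barrier less 1.7 kcal/mol, margin 0.3 kcal/mol: enough in at least four of five counted reactions. 40.1 kcal/mol less 1.7 kcal/mol leaves 38.4 kcal/mol; computed: 38.7 kcal/mol; the gap, 0.3 kcal/mol, lies inside the margin.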